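`Clc1ccc([C:1]#[N+:6][S-:3])cc1.c1csc([C:4]#[CH:7])c1>>Clc1ccc(-[c:1]2[n:6][s:3][c:4](-c3cccs3)[cH:7]2)cc1`

`Clc1ccc([C:1]#[N+:6][S-:3])cc1.C[C:4]#[CH:7]>>C[c:4]1[s:3][n:6][c:1](-c2ccc(Cl)cc2)[cH:7]1`

The two reactions shown share their class: either one, taken from left to right as drawn, is a 1,3-dipolar cycloaddition of a nitrile sulfide to an alkyne.

Same in both: the left-hand side holds the nitrile sulfide `Clc1ccc([C:1]#[N+:6][S-:3])cc1`, the unit C1, N6, S3 with a chlorophenyl group on C1, chlorine para to that carbon. C1-N6 is drawn as a triple bond, N6 carries a formal plus charge and S3 a formal minus charge. Its partner is a terminal alkyne, C4 and C7 joined by a triple bond, hydrogen on C7: `c1csc([C:4]#[CH:7])c1` in the 2-thienyl member, `C[C:4]#[CH:7]` in the methyl member.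

The right-hand side is one molecule each time, a five-membered ring running C1, N6, S3, C4, C7 and back to C1: `Clc1ccc(-[c:1]2[n:6][s:3][c:4](-c3cccs3)[cH:7]2)cc1` for the 2-thienyl member, `C[c:4]1[s:3][n:6][c:1](-c2ccc(Cl)cc2)[cH:7]1` for the methyl member. Two bonds form, C1-C7 and S3-C4, and these close the ring. No atom leaves. The triple bonds C1-N6 and C7-C4 are gone as triple bonds: each is a bond of the ring on the right. The two formal charges are gone as well.

The one group changed is the one on C4: a thiophene ring joined through the carbon next to its sulfur in the 2-thienyl member, a methyl group in the methyl member. On the left it sits directly on an atom whose bonds change, the alkyne carbon C4, across the triple bond from C7. On the right it sits on that same atom, now a ring carbon bonded to S3 and C7.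

Neither the kind of energy nor the medium changes: each number is an electronic reaction energy in the gas phase; reaction energies are ranked with their signs, the more negative being the lower, and not ranked at 1.0 kcal/mol or less apart; either member's reaction energy is a difference between the separate, relaxed molecules of the two sides: right-hand side less left-hand side; structures are not part of the comparison: reactants and products are those optimised at B3LYP-D3(BJ)/def2-SVP for both levels.

At B3LYP-D3(BJ)/def2-SVP the reaction energy of the 2-thienyl member is -81.2 kcal/mol and that of the methyl member -79.8 kcal/mol: a difference of 1.4 kcal/mol, and the 2-thienyl member lies lower.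

At B3LYP-D3(BJ)/def2-TZVP, -78.2 kcal/mol is computed as the reaction energy of the 2-thienyl member, -77.0 kcal/mol as that of the methyl member; the 2-thienyl member's reaction energy is the lower of the two, by 1.2 kcal/mol.

The difference, the methyl member's reaction energy less the 2-thienyl member's, is what a formal exchange would cost or give: the methyl member's reaction forwards together with the 2-thienyl member's backwards.

The shifts from B3LYP-D3(BJ)/def2-SVP to B3LYP-D3(BJ)/def2-TZVP are +3.0 kcal/mol (the 2-thienyl member) and +2.8 kcal/mol (the methyl member); the difference reads +1.4 kcal/mol at B3LYP-D3(BJ)/def2-SVP and +1.2 kcal/mol at B3LYP-D3(BJ)/def2-TZVP and so changes by 0.2 kcal/mol.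

Within the class (363 counted pairs from 281 reactions), by size, reaction energies shift by 2.7 kcal/mol in the median and differences change by 0.3 kcal/mol; eight in ten differences change by no more than 0.7 kcal/mol; a lower member is named at B3LYP-D3(BJ)/def2-SVP in 186 pairs; at B3LYP-D3(BJ)/def2-TZVP that member stays lower in 179, gives way in none, and the call is too close in 7; that count includes this pair.

In the case of one more pair from this class, take the difference as it stands at B3LYP-D3(BJ)/def2-SVP and use that value at B3LYP-D3(BJ)/def2-TZVP: eight pairs out of ten stay within 0.7 kcal/mol; in 179 of the 186 ranked pairs the lower member stays the same; the 0.3 kcal/mol of a difference compares with 2.7 kcal/mol for a reaction energy on its own: at least double; the counts compare one setting with the other and give no verdict on either level.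

The rule, applied to this pair, misses by 0.2 kcal/mol, within the 0.7 kcal/mol allowed; the ranking is the same both times: the 2-thienyl member lies lower at B3LYP-D3(BJ)/def2-SVP and at B3LYP-D3(BJ)/def2-TZVP.

How often such an estimate holds was counted on some computed cases of the class; for further cases it may hold less often.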